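Student: Which number do I mean when I say "the barrier" of this step?

Tutor: Begin with the drawing: `COC(=O)[C:8]1=[C:5](c2ccoc2)[C@@H:9]2CC[C@H:3]1[C:6]2=[O:7]>>COC(=O)[C:8]1=[CH:3]CC[CH:9]=[C:5]1c1ccoc1.[C-:6]#[O+:7]`. On the left, C8 carries the methyl ester group and C5 carries the furan ring, and these two carbons share a double bond. Next to them stand C3 and C9, each bonded to C6, the ketone carbon, which holds O7. Two methylene groups link C3 and C9 on the other side. C9-C6 and C3-C6 break, so C6 and O7 leave as one small molecule. On the right, C6-O7 is the triple bond of carbon monoxide. In the ring left behind, C9-C5 and C8-C3 each rise to a double bond, and C5-C8 drops to a single bond.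

As drawn, from left to right, this step is a cheletropic loss of carbon monoxide from a cyclic ketone to a diene.

Two questions stay open. How high does the saddle point stand above the reactant? And how many numbers can that one saddle point carry? Each figure from here on belongs to the same saddle point and the same reactant, and only the kind of energy changes.

Settle the convention before any figure: barriers are counted from the reactant at its lowest located minimum; unless something else is named they are given in electronic energy, in the gas phase, at ωB97M-V/def2-TZVP//B3LYP-D3(BJ)/def2-SVP. The calculation arrives at a 41.3 kcal/mol barrier in electronic energy above the reactant at its lowest located minimum at ωB97M-V/def2-TZVP//B3LYP-D3(BJ)/def2-SVP in the gas phase.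

Now walk through the kinds of energy, one term at a time. Bringing in the vibrations at their zero point, the step shows a 38.3 kcal/mol barrier in electronic energy with zero-point energy above the reactant at its lowest located minimum at ωB97M-V/def2-TZVP//B3LYP-D3(BJ)/def2-SVP in the gas phase. Next along the line stands a 38.9 kcal/mol barrier in enthalpy above the reactant at its lowest located minimum at ωB97M-V/def2-TZVP//B3LYP-D3(BJ)/def2-SVP in the gas phase. Then comes a 37.3 kcal/mol barrier in free energy (harmonic, 1 atm) above the reactant at its lowest located minimum at ωB97M-V/def2-TZVP//B3LYP-D3(BJ)/def2-SVP in the gas phase. A second treatment of the vibrations leaves a 37.7 kcal/mol barrier in free energy (low modes after Grimme, 1 atm) above the reactant at its lowest located minimum at ωB97M-V/def2-TZVP//B3LYP-D3(BJ)/def2-SVP in the gas phase.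

One choice remains. The standard state of a free energy names the concentration or pressure at which every species is taken to stand when energies are compared, and for dissolved species that is a fixed concentration. With that choice changed, the saddle point carries a 37.3 kcal/mol barrier in free energy (harmonic, 1 M) above the reactant at its lowest located minimum at ωB97M-V/def2-TZVP//B3LYP-D3(BJ)/def2-SVP in the gas phase. The second treatment of the vibrations gives a 37.7 kcal/mol barrier in free energy (low modes after Grimme, 1 M) above the reactant at its lowest located minimum at ωB97M-V/def2-TZVP//B3LYP-D3(BJ)/def2-SVP in the gas phase.

Where does the step lead? The path ends with a reaction energy of 11.1 kcal/mol in electronic energy between the minima at the two ends of the path at B3LYP-D3(BJ)/def2-SVP in the gas phase. The step also has a reaction energy of 7.6 kcal/mol in electronic energy between the minima at the two ends of the path at ωB97M-V/def2-TZVP//B3LYP-D3(BJ)/def2-SVP in the gas phase.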